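Which bonds have to be made and which have to be broken in this step, `O=[N+]([O-])c1cccc([N:1]=[N+:7]=[N-:8])c1.C[C:4]#[C:2]Br>>C[c:4]1[n:1](-c2cccc([N+](=O)[O-])c2)[n:7][n:8][c:2]1Br`?

The step drawn here, read from left to right, is a 1,3-dipolar cycloaddition of an azide to an alkyne.

Two bonds have to be made: N1-C4 and N8-C2. Nothing has to be broken outright, as every pair of atoms joined on the left stays joined on the right. Three bonds already present also take part, each becoming aromatic: C4-C2, N1-N7 and N7-N8.

Let us take each partner in turn. The azide is a chain of three nitrogen atoms, N1, N7 and N8, drawn with double bonds along the chain. The central atom N7 carries a formal positive charge and the terminal atom N8 a formal negative charge. N1 carries a benzene ring, and that ring holds a nitro group in the meta position to the azide. N8 has no substituent, only its neighbour N7.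

The other partner is a small alkyne, and C4-C2 is its triple bond. C4 bears a methyl group and C2 bears a bromine atom, and neither carbon carries a hydrogen.

Now look at how the drawing pairs the ends. N1, the nitrogen with the benzene ring, goes to C4, the carbon with the methyl group. N8, the bare end of the azide, goes to C2, the carbon with the bromine atom.

What is new in the product is a five-membered ring of three nitrogen atoms and two carbon atoms, closed by N1-C4 and N8-C2. The formal charges drawn on N7 and N8 are gone, and the methyl group on C4 now stands beside the benzene ring on N1.

On geometries from B3LYP-D3(BJ)/def2-SVP throughout: electronic energies in the gas phase, with barriers from the separated molecules.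

Between M06-2X/def2-TZVP and ωB97M-V/def2-TZVP this step's barrier moves by -3.3 kcal/mol: from 24.4 kcal/mol to 21.1 kcal/mol.

Eight of ten of the 125 steps of its class computed alike show a move between -3.2 kcal/mol and -2.3 kcal/mol, with a median of -2.7 kcal/mol: this step lies under the lower end of that span.

Add the class's median to a barrier at M06-2X/def2-TZVP: in eight of ten or more of these steps the sum lay within 0.5 kcal/mol of the barrier at ωB97M-V/def2-TZVP; on a next step of the class allow for as much.

Tried on this step: 21.7 kcal/mol expected, 21.1 kcal/mol found at ωB97M-V/def2-TZVP: off by 0.6 kcal/mol, outside the allowance.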